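`COC(=O)[CH:9]=[N+:1]=[N-:8].C[C:7]#[CH:2]`

The ester group sits on C9, the diazo carbon, beside one hydrogen and next to N1, and N8 ends the chain. In the partner a methyl group sits on C7 and a hydrogen on C2: `COC(=O)[CH:9]=[N+:1]=[N-:8].C[C:7]#[CH:2]>>COC(=O)[C@@H:9]1[N:1]=[N:8][CH:2]=[C:7]1C`.

The step drawn here, read from left to right, is a 1,3-dipolar cycloaddition of a diazo compound to an alkyne.

Which bonds are at stake? C9-C7 is a new bond and N8-C2 is a new bond, so the product as drawn has a ring of five atoms: C9, N1, N8, C2 and C7. C9 becomes tetrahedral in that ring and keeps its hydrogen and its ester group.

How high should the climb be? The forecaster reasoned that the ester group would lower the orbitals of the dipole and, mistakenly, that it would make C9 the more electrophilic end; in a diazo compound the carbon is the nucleophilic end. It thought that C2, the exposed end of the alkyne, would be the more nucleophilic end. The forecaster expected the methyl group on C7 to raise the barrier through contact with the incoming carbon. It judged that the s-trans arrangement would keep conjugation and be a comfortable shape. The forecaster pictured an unactivated alkyne that would be well matched to the dipole, which is probably mistaken, as such alkynes are usually sluggish partners for a diazo ester.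

And how far down should the step lead? The forecaster reasoned that two pi bonds would be traded for two new sigma bonds. It judged the alkyne pi bond to be weak, and it expected a strongly downhill step.

Now for the numbers: what follows is electronic energy at ωB97M-V/def2-TZVP on geometries from B3LYP-D3(BJ)/def2-SVP in the gas phase, with each barrier counted from the separated molecules, wherever nothing else is named. The calculation arrives at a 21.0 kcal/mol barrier at ωB97M-V/def2-TZVP//B3LYP-D3(BJ)/def2-SVP in the gas phase, in electronic energy, above the separated molecules. The blind forecast of 20.0 kcal/mol for the barrier in electronic energy above the separated molecules at ωB97M-V/def2-TZVP//B3LYP-D3(BJ)/def2-SVP in the gas phase proved 1.0 kcal/mol too low, which counts as a hit.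

What does the kind of energy do to that figure? The zero-point correction brings a 22.2 kcal/mol barrier at ωB97M-V/def2-TZVP//B3LYP-D3(BJ)/def2-SVP in the gas phase, in electronic energy with zero-point energy, above the separated molecules. Enthalpy brings a 21.6 kcal/mol barrier at ωB97M-V/def2-TZVP//B3LYP-D3(BJ)/def2-SVP in the gas phase, in enthalpy, above the separated molecules.

The free energy of activation is the difference in free energy between the saddle point and the separated molecules. The free-energy ladder starts at a 33.3 kcal/mol barrier at ωB97M-V/def2-TZVP//B3LYP-D3(BJ)/def2-SVP in the gas phase, in free energy (harmonic, 1 atm), above the separated molecules. The low modes treated apart give a 33.8 kcal/mol barrier at ωB97M-V/def2-TZVP//B3LYP-D3(BJ)/def2-SVP in the gas phase, in free energy (low modes after Grimme, 1 atm), above the separated molecules. The other standard state gives a 31.4 kcal/mol barrier at ωB97M-V/def2-TZVP//B3LYP-D3(BJ)/def2-SVP in the gas phase, in free energy (harmonic, 1 M), above the separated molecules. With both changes the figure is a 31.9 kcal/mol barrier at ωB97M-V/def2-TZVP//B3LYP-D3(BJ)/def2-SVP in the gas phase, in free energy (low modes after Grimme, 1 M), above the separated molecules.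

What does the method do to the bare barrier? On the geometries optimised at B3LYP-D3(BJ)/def2-SVP, the saddle point's and those of the minima on both sides, the barrier in electronic energy above the separated molecules in the gas phase comes to 16.6 kcal/mol at B3LYP-D3(BJ)/def2-SVP, 14.8 kcal/mol at B3LYP-D3(BJ)/6-31G(d), 22.9 kcal/mol at M06-2X/def2-TZVP, 21.6 kcal/mol at ωB97X-D/6-311+G(d,p) and 21.0 kcal/mol at ωB97M-V/def2-TZVP. Each method can also be read as a shift. To begin with, set against B3LYP-D3(BJ)/def2-SVP, B3LYP-D3(BJ)/6-31G(d)//B3LYP-D3(BJ)/def2-SVP lowers the barrier, counted from the separated molecules, by 1.8 kcal/mol; both barriers are in electronic energy in the gas phase. Then, set against B3LYP-D3(BJ)/def2-SVP, M06-2X/def2-TZVP//B3LYP-D3(BJ)/def2-SVP raises the barrier, counted from the separated molecules, by 6.3 kcal/mol; both barriers are in electronic energy in the gas phase. Finally, set against B3LYP-D3(BJ)/def2-SVP, ωB97X-D/6-311+G(d,p)//B3LYP-D3(BJ)/def2-SVP raises the barrier, counted from the separated molecules, by 5.0 kcal/mol; both barriers are in electronic energy in the gas phase.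

Where does the step lead? The two sides differ by a -47.5 kcal/mol reaction energy at ωB97M-V/def2-TZVP//B3LYP-D3(BJ)/def2-SVP in the gas phase, in electronic energy, between the separate, relaxed molecules of the two sides. The blind forecast of -47.0 kcal/mol for the reaction energy in electronic energy between the separate, relaxed molecules of the two sides at ωB97M-V/def2-TZVP//B3LYP-D3(BJ)/def2-SVP in the gas phase proved 0.5 kcal/mol too high, which counts as a hit. The path shows a -42.5 kcal/mol reaction energy at ωB97M-V/def2-TZVP//B3LYP-D3(BJ)/def2-SVP in the gas phase, in electronic energy, between the minima at the two ends of the path. The same path carries a -38.3 kcal/mol reaction energy at B3LYP-D3(BJ)/def2-SVP in the gas phase, in electronic energy, between the minima at the two ends of the path.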